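Look first at what sits on the reacting atoms. The dipole `[CH2:7]=[N+:9]=[N-:1]` has a methylene end, C7, a central nitrogen, N9, and a terminal nitrogen, N1. The alkene `[CH2:5]=[C:3](C)C(=O)N(C)C` has an unsubstituted methylene carbon, C5, while C3 carries a methyl group and the dimethylamide group. Which bonds must appear? C7-C5 forms and N1-C3 forms, so a ring closes, and you get `CN(C)C(=O)[C@@]1(C)CCN=N1`. At the transition state the reacting atoms form a ring of five atoms, with the amide carbonyl group s-cis to the reacting C3-C5 double bond.

How high would you put the climb from the drawings alone? The forecaster reasoned that a tertiary amide should be a weaker acceptor than an ester or a ketone, so that the alkene would be only moderately activated. The forecaster argued that the methyl group on C3 should push the barrier up against an acrylamide lacking it. For the reaction energy, the forecaster reasoned that trading two pi bonds for two sigma bonds should release much energy. It thought that the new quaternary centre and the lost conjugation between alkene and amide would trim that gain slightly.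

Now you need a convention: what follows is electronic energy at ωB97M-V/def2-TZVP on geometries from B3LYP-D3(BJ)/def2-SVP in the gas phase wherever nothing else is named, with each barrier counted from the separated molecules. The saddle point then stands at a barrier in electronic energy above the separated molecules at ωB97M-V/def2-TZVP//B3LYP-D3(BJ)/def2-SVP in the gas phase that comes to 13.6 kcal/mol. On the height of the climb, the blind forecast of 14.5 kcal/mol for the barrier in electronic energy above the separated molecules at ωB97M-V/def2-TZVP//B3LYP-D3(BJ)/def2-SVP in the gas phase was 0.9 kcal/mol too high, which counts as a hit. The blind forecast of -38.0 kcal/mol for the reaction energy in electronic energy between the separate, relaxed molecules of the two sides at ωB97M-V/def2-TZVP//B3LYP-D3(BJ)/def2-SVP in the gas phase was 1.2 kcal/mol too high, which counts as a hit.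

Is that the only number you can quote for this saddle point? Walk through the kinds of energy with me. To begin, going from electronic energy to electronic energy with zero-point energy at B3LYP-D3(BJ)/def2-SVP in the gas phase raises the barrier, counted from the separated molecules, by 2.2 kcal/mol. For the thermal step, going from electronic energy to enthalpy at B3LYP-D3(BJ)/def2-SVP in the gas phase raises the barrier, counted from the separated molecules, by 1.2 kcal/mol. Next you meet a barrier in free energy (harmonic, 1 atm) above the separated molecules at ωB97M-V/def2-TZVP//B3LYP-D3(BJ)/def2-SVP in the gas phase that comes to 27.7 kcal/mol. With the low modes handled differently, the same saddle point has a barrier in free energy (low modes after Grimme, 1 atm) above the separated molecules at ωB97M-V/def2-TZVP//B3LYP-D3(BJ)/def2-SVP in the gas phase that comes to 28.0 kcal/mol. What is the standard state for dissolved species? It is the convention that every species counts at a concentration of one mole per litre, where the gas convention uses a pressure of one atmosphere. Under that convention you quote a barrier in free energy (low modes after Grimme, 1 M) above the separated molecules at ωB97M-V/def2-TZVP//B3LYP-D3(BJ)/def2-SVP in the gas phase that comes to 26.1 kcal/mol.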